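`C[Se@@:4](=[O:6])[CH:5]1CC(C=O)(C=O)[CH2:9]1`

The selenium atom Se4 of `C[Se@@:4](=[O:6])[CH:5]1CC(C=O)(C=O)[CH2:9]1` carries a methyl group and the oxygen O6, and it is joined to C5, a member of a four-membered carbon ring. One ring neighbour of C5 is a methylene group. The other is C9, which carries the hydrogen H9 and is joined to the ring carbon bearing the two aldehyde groups. The oxygen on selenium and the hydrogen on C9 are thus the two ends of the transfer that the drawing asks for. In full, the step reads `C[Se@@:4](=[O:6])[CH:5]1CC(C=O)(C=O)[CH2:9]1>>C[Se:4][OH:6].O=CC1(C=O)C[CH:5]=[CH:9]1`. The step drawn here, read from left to right, is a selenoxide syn elimination. Comparing the two sides, H9-O6 forms, while H9-C9 and C5-Se4 break. C9-C5 rises to a double bond, and Se4-O6 drops to a single bond. The four-membered ring remains in `O=CC1(C=O)C=CC1`, and selenium leaves with its methyl group as `C[Se]O`.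

The drawing leaves the energy of this change open. How high is the barrier, and what number does each level of theory put on it? The saddle point and the minima on both sides were optimised at B3LYP-D3(BJ)/def2-SVP, and each further level discussed here is a single point on those geometries. Energies are given in electronic energy at B3LYP-D3(BJ)/def2-SVP in the gas phase and a barrier is counted from the minimum at the reactant end of the path, unless something else is named. For the geometry's own level, the calculation gives a 20.4 kcal/mol barrier at B3LYP-D3(BJ)/def2-SVP in the gas phase, in electronic energy, above the minimum at the reactant end of the path. Alongside it stands a 3.2 kcal/mol reaction energy at B3LYP-D3(BJ)/def2-SVP in the gas phase, in electronic energy, between the minima at the two ends of the path.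

What, then, does a single point at M06-2X/6-31G(d) assign to this saddle point, and how far does that value stand from the one just given? The answer for the barrier is a 25.1 kcal/mol barrier at M06-2X/6-31G(d)//B3LYP-D3(BJ)/def2-SVP in the gas phase, in electronic energy, above the minimum at the reactant end of the path. With it comes a 3.2 kcal/mol reaction energy at M06-2X/6-31G(d)//B3LYP-D3(BJ)/def2-SVP in the gas phase, in electronic energy, between the minima at the two ends of the path. Going from B3LYP-D3(BJ)/def2-SVP to M06-2X/6-31G(d)//B3LYP-D3(BJ)/def2-SVP, in electronic energy in the gas phase, raises the barrier, counted from the minimum at the reactant end of the path, by 4.7 kcal/mol.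

The remaining level is PBE0-D3(BJ)/def2-SVP, and the same two questions apply to it. Its single point yields a 21.1 kcal/mol barrier at PBE0-D3(BJ)/def2-SVP//B3LYP-D3(BJ)/def2-SVP in the gas phase, in electronic energy, above the minimum at the reactant end of the path. Beside that barrier stands a 7.1 kcal/mol reaction energy at PBE0-D3(BJ)/def2-SVP//B3LYP-D3(BJ)/def2-SVP in the gas phase, in electronic energy, between the minima at the two ends of the path. Going from B3LYP-D3(BJ)/def2-SVP to PBE0-D3(BJ)/def2-SVP//B3LYP-D3(BJ)/def2-SVP, in electronic energy in the gas phase, moves the barrier, counted from the minimum at the reactant end of the path, by 0.7 kcal/mol: the two values count as about the same.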